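`C[Si](C)(C)[C:5]#[N+:4][O-:6].C[C:8]1=[CH:9]C1`

The bonds of this cycloaddition change within a ring of five atoms: C5, N4 and O6 of the silyl nitrile oxide `C[Si](C)(C)[C:5]#[N+:4][O-:6]`, and C8 and C9 of the methylcyclopropene `C[C:8]1=[CH:9]C1`. As drawn, C5 carries the trimethylsilyl group and is triply bonded to N4, which bears a formal positive charge; O6 is terminal and bears the formal negative charge. In the other partner, C8 carries the methyl group and C9 a hydrogen, and the two are joined by the double bond of a three-membered ring. The product `C[Si](C)(C)[C:5]1=[N:4][O:6][C@@:8]2(C)C[C@@H:9]12` holds a five-membered ring with one nitrogen and one oxygen, fused to the cyclopropane along C9-C8.

Reading the two sides against each other gives the list of changes. C5-C9 forms and O6-C8 forms. C5-N4 drops to a double bond, and C9-C8 drops to a single bond. The two formal charges on N4 and O6 are gone in the product.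

Three questions are left open by the drawings. Where on the path does the transition state lie? How high is it? And do the bond changes come in a single episode or in separate ones? What follows addresses these for this one case only.

Two conventions are needed for the walk along the path. For the energies, the level is B3LYP-D3(BJ)/def2-SVP in the gas phase and the energies are given in electronic energy, unless something else is named; a barrier is counted from the complex of the two partners. For the bonding, bond orders are Wiberg bond orders in the IAO basis and charges are IAO charges.

At the reactant end of the path, the quantities to look at are the separations of C5 from C9 and of O6 from C8, with the energy that goes with them: 4% into the stretch of the path in which the bonds change, the electronic energy at B3LYP-D3(BJ)/def2-SVP in the gas phase stands at 11.3 kcal/mol above the complex of the two partners; C5-C9 is 2.52 Å long (bond order 0.07), O6-C8 is 2.57 Å long (0.06).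

The next thing to locate is the top of the profile. In the computed path, the transition state comes at 28% of the stretch of the path in which the bonds change, and judged by how far the bond changes have come, the transition state is early. Its height comes out as a barrier of 17.0 kcal/mol in electronic energy above the complex of the two partners at B3LYP-D3(BJ)/def2-SVP in the gas phase. A single-point energy on the same geometries yields a barrier of 19.5 kcal/mol in electronic energy above the complex of the two partners at ωB97M-V/def2-TZVP//B3LYP-D3(BJ)/def2-SVP in the gas phase.

On the question of episodes, along the path the bonds change in one stage. Each new bond has its own midpoint on that path: C5-C9 is half changed at 41% of the stretch of the path in which the bonds change, and O6-C8 is half changed at 54% of that stretch.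

Beyond the top, the same two contacts and the energy are again what to inspect, now toward the product end of the path, where the calculation finds the following state of the five-atom ring: 76% into the stretch of the path in which the bonds change, the electronic energy at B3LYP-D3(BJ)/def2-SVP in the gas phase stands at 18.2 kcal/mol below the complex of the two partners; C5-C9 is 1.61 Å long (bond order 0.93), O6-C8 is 1.88 Å long (0.67).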